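`C#C[C:3](=C)[C:2](=[C:7]=C)[OH:5]`

Student: How high is the barrier when C3 moves from C2 over to C7 in this allenol, and what does the transition state look like?

Tutor: Let us begin with a forecaster who saw only the drawn structures. The forecaster thought at once of a migration of one carbon between two neighbours. The reactant is `C#CC(=C)C(O)=C=C`, with labels `C#C[C:3](=C)[C:2](=[C:7]=C)[OH:5]`. C2 carries the hydroxyl oxygen O5 and is doubly bonded to C7, the middle carbon of the allene. C3 bears a methylene group and an ethynyl group. In the step C2-C3 breaks and C3-C7 forms, giving `[H]/[O+:5]=[C-:2]\[C:7](=C)[C:3](=C)C#C`. In that product C2 keeps two neighbours, O5 and C7, and is drawn with a negative formal charge beside a positive one on O5.

The forecaster reasoned that C2 would end up as a carbene carbon supported by the lone pair of its oxygen. It reasoned that the migrating carbon could bridge C2 and C7 through its own pi system, which should ease the shift compared with that of an alkyl group. The forecaster argued that the reverse shift should be fast, so that the forward barrier should consist of the cost of making the carbene plus a small extra for the shift itself. The forecaster judged that this cost would be large. From there the forecaster concluded that the transition state should look like the carbene and would lie late on the path. The new bond to C7 was expected to be close to made, while the old bond to C2 was expected to be stretched clearly beyond it.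

Now to the calculation, starting with geometry. The three carbons C2, C3 and C7 form a three-membered ring at the saddle point, and O5 stands outside it. The path has a single stage. The optimised saddle point has a single imaginary frequency of 589i cm-1. Take the forming bond. The product end of the path has C3-C7 measuring 1.50 Å at the product end of the path, and the saddle point has C3-C7 measuring 1.72 Å at the transition state. The forecast of 1.75 Å for C3-C7 came out 0.03 Å too long, which counts as a hit.

The breaking bond comes next. The path starts with C2-C3 measuring 1.49 Å at the reactant end of the path, and the saddle point shows C2-C3 measuring 1.76 Å at the transition state. On this distance, the forecast of 2.00 Å for C2-C3 came out 0.24 Å too long.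

Lengths are one way of looking at a bridge, bond orders another. A word on terms: by bond order is meant the Wiberg bond order in the IAO basis, by charge the IAO charge, at B3LYP-D3(BJ)/def2-SVP. The bridging carbon is held by a C3-C7 bond order of 0.59 at the transition state and a C2-C3 bond order of 0.55. The two bonds that only change their order appear with a C2-O5 bond order of 1.17 and a C2-C7 bond order of 1.41. Set against the two ends of the path, C3-C7 has covered 59% of the way to its product bond order, and C2-C3 has covered 46% of the way to its product bond order. On average the two forming and breaking bonds stand at 52% of their change in bond order. The same analysis yields a synchronicity of 0.88 at the transition state. As for where the saddle point stands on the path, the blind forecast that the transition state would be late does not hold: this is a central transition state.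

What remains is your first question, the height. The convention is needed here: unless something else is named, an energy here is an electronic energy at ωB97M-V/def2-TZVP on geometries from B3LYP-D3(BJ)/def2-SVP in the gas phase, and a barrier is counted from the minimum at the reactant end of the path. The two ends of the path are separated by a reaction energy of 27.5 kcal/mol in electronic energy between the minima at the two ends of the path at ωB97M-V/def2-TZVP//B3LYP-D3(BJ)/def2-SVP in the gas phase. For the climb to the saddle point the calculation finds a barrier in electronic energy above the minimum at the reactant end of the path at ωB97M-V/def2-TZVP//B3LYP-D3(BJ)/def2-SVP in the gas phase that comes to 64.6 kcal/mol. Regarding that height, the blind forecast of 60.0 kcal/mol for the barrier in electronic energy above the minimum at the reactant end of the path at ωB97M-V/def2-TZVP//B3LYP-D3(BJ)/def2-SVP in the gas phase came out 4.6 kcal/mol too low. At this level, the barrier to the reverse shift came out larger than the small extra above the carbene that the forecaster expected.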